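The chloro member: `CC[C:6](=[O:7])/[C:3](Cl)=[C:5](/C)[O:8][C:2](C)=O>>CC/[C:6]([O:7][C:2](C)=O)=[C:3](\Cl)[C:5](C)=[O:8]`. The ethoxy member: `CCO/[C:3]([C:6](CC)=[O:7])=[C:5](\C)[O:8][C:2](C)=O>>CCO/[C:3](=[C:6](\CC)[O:7][C:2](C)=O)[C:5](C)=[O:8]`. As drawn, from left to right, either reaction is a 1,5-shift of an acyl group between the two oxygens of an enol ester of a 1,3-dicarbonyl compound.

What stays the same in both reactions is the framework and the set of bonds that change. Each reactant is an open-chain enol ester. C5 carries a methyl group and the ester oxygen O8, and a double bond joins C5 to C3. C3 also carries a propanoyl group, with C6 as its carbonyl carbon and O7 as its carbonyl oxygen. O8 is bonded to C2, the carbonyl carbon of an acetyl group. As drawn, O7-C2 forms and O8-C2 breaks. C5-O8 rises to a double bond, and O7-C6 drops to a single bond. C6-C3 rises to a double bond, and C3-C5 drops to a single bond. One group differs between the two reactions, and it stands on C3: a chlorine atom in the chloro member, an ethoxy group in the ethoxy member. C3 is the middle atom of the five-atom chain from O7 to O8, next to C6 and C5 and two bonds from each oxygen. Each product is again an enol ester, with the acetyl group on O7. Here C6 carries the ethyl group, and C3 carries the varied group and an acetyl group built from C5 and O8.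

The kind of energy and the medium stay the same throughout: electronic energy, in the gas phase; both levels use one set of geometries, optimised at B3LYP-D3(BJ)/def2-SVP; a gap is called only where it is larger than 1.0 kcal/mol; a barrier means, for both members, the height above the reactant at its lowest located minimum. The barriers at B3LYP/def2-SVP are 13.5 kcal/mol for the chloro member and 15.6 kcal/mol for the ethoxy member; the gap is 2.1 kcal/mol, and the lower barrier is the chloro member's. At B3LYP-D3(BJ)/def2-SVP the barrier is 12.9 kcal/mol for the chloro member and 14.0 kcal/mol for the ethoxy member; between the two lies a gap of 1.1 kcal/mol, the chloro member being the lower. The barriers move by -0.6 kcal/mol for the chloro member and by -1.6 kcal/mol for the ethoxy member between B3LYP/def2-SVP and B3LYP-D3(BJ)/def2-SVP; the gap between the two, counted as the ethoxy member's barrier less the chloro member's, changes from +2.1 kcal/mol to +1.1 kcal/mol, by 1.0 kcal/mol. For the 311 pairs counted in this class, which 235 reactions make up, a gap moves by 0.2 kcal/mol in the median where a barrier moves by 0.6 kcal/mol (sizes alone), and by 1.0 kcal/mol or less in eight pairs of ten; 179 of the pairs have a gap that is called at B3LYP/def2-SVP: at B3LYP-D3(BJ)/def2-SVP the order is kept in 159 of these, turned round in none and too close to call in 20; this pair is among those counted. Should a further pair of this class come up, the gap at B3LYP/def2-SVP stands for the gap at B3LYP-D3(BJ)/def2-SVP, give or take 1.0 kcal/mol in eight cases of ten; the barriers themselves move at least twice as far: 0.6 kcal/mol in the median against 0.2 kcal/mol; none of these numbers says how accurate either level is. For this pair the gap's move is 1.0 kcal/mol: within the 1.0 kcal/mol that covers eight cases of ten; the chloro member has the lower barrier at B3LYP/def2-SVP and at B3LYP-D3(BJ)/def2-SVP alike: the order holds.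

How often such an estimate holds was counted on some computed cases of the class; for further cases it may hold less often.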